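How high is the barrier of the step `[N-:3]=[N+:2]=[O:9].CC(C)(C)O[C:1]1=[CH:6]CCC1>>CC(C)(C)O[C@@:1]12CCC[C@@H:6]1[N:3]=[N:2][O:9]2`, and how does that number depend on the zero of the count and on the level of theory?

C1 of the alkene `CC(C)(C)O[C:1]1=[CH:6]CCC1` bears the tert-butoxy group through its oxygen and is double-bonded to C6, which bears one hydrogen and a ring methylene; C1 and C6 both lie in a five-membered ring. In `[N-:3]=[N+:2]=[O:9]` the chain runs N3, N2, O9, with the formal positive charge on N2 and the negative one on N3. Two new bonds form, O9-C1 and N3-C6, while C1-C6 and O9-N2 each drop to a single bond. The product `CC(C)(C)O[C@@:1]12CCC[C@@H:6]1[N:3]=[N:2][O:9]2` holds a new five-membered ring of C1, C6, N3, N2 and O9.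

As drawn, from left to right, this step is a 1,3-dipolar cycloaddition of nitrous oxide to an alkene.

From the structures one would expect nitrous oxide to be a poor partner, since distorting its very stable linear unit should cost energy. The forecaster argued that the new ring should repay none of that cost and that barriers for ordinary alkenes should be high. The forecaster reasoned that the tert-butoxy group should push electron density onto C6 and raise the occupied frontier orbital of the alkene. That push should lower the barrier relative to a plain alkene.

The forecaster reasoned that two sigma bonds should replace one carbon-carbon pi bond and one nitrogen-oxygen pi bond. The product should give up the stabilisation of the linear dipole. A strong new carbon-oxygen bond at C1 should pay part of that back. The forecaster concluded that the step should release energy on balance.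

To put a number on the climb, note that unless something else is named, an energy here is an electronic energy at ωB97M-V/def2-TZVP on geometries from B3LYP-D3(BJ)/def2-SVP in the gas phase and a barrier is counted from the separated molecules. The calculation gives a barrier of 25.1 kcal/mol above the separated molecules, in electronic energy at ωB97M-V/def2-TZVP//B3LYP-D3(BJ)/def2-SVP in the gas phase. The blind forecast of 28.0 kcal/mol for the barrier in electronic energy above the separated molecules at ωB97M-V/def2-TZVP//B3LYP-D3(BJ)/def2-SVP in the gas phase came out 2.9 kcal/mol too high.

The reactant end of the path offers a second zero, the complex of the two partners, and there the same saddle point has a barrier of 29.0 kcal/mol above the complex of the two partners, in electronic energy at ωB97M-V/def2-TZVP//B3LYP-D3(BJ)/def2-SVP in the gas phase. The two zeros can also be compared at the level of the geometries. Counted from the complex of the two partners the barrier in electronic energy at B3LYP-D3(BJ)/def2-SVP in the gas phase is 5.4 kcal/mol higher than counted from the separated molecules. One caution: in a basis of this size each partner borrows the other's basis functions once the two are close, which lowers the complex and the transition state by a few kcal/mol against the separated molecules (basis-set superposition).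

The next variable is the level of theory, with the structures left unchanged. Level after level on the same structures (the saddle point and the minima on both sides, from B3LYP-D3(BJ)/def2-SVP), the barrier in electronic energy above the separated molecules in the gas phase reads 18.4 kcal/mol at B3LYP-D3(BJ)/def2-SVP, 22.2 kcal/mol at B3LYP-D3(BJ)/def2-TZVP, 19.6 kcal/mol at PBE0-D3(BJ)/def2-SVP, 23.0 kcal/mol at PBE0-D3(BJ)/def2-TZVP and 25.1 kcal/mol at ωB97M-V/def2-TZVP. Basis set first: in electronic energy in the gas phase, the change from B3LYP-D3(BJ)/def2-SVP to B3LYP-D3(BJ)/def2-TZVP//B3LYP-D3(BJ)/def2-SVP raises the barrier, counted from the separated molecules, by 3.8 kcal/mol. Functional next: in electronic energy in the gas phase, the change from B3LYP-D3(BJ)/def2-SVP to PBE0-D3(BJ)/def2-SVP//B3LYP-D3(BJ)/def2-SVP raises the barrier, counted from the separated molecules, by 1.2 kcal/mol. Both changes at once: in electronic energy in the gas phase, the change from B3LYP-D3(BJ)/def2-SVP to PBE0-D3(BJ)/def2-TZVP//B3LYP-D3(BJ)/def2-SVP raises the barrier, counted from the separated molecules, by 4.6 kcal/mol.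

What remains is where the step leads. The step has a reaction energy that comes to -12.5 kcal/mol between the minima at the two ends of the path, in electronic energy at ωB97M-V/def2-TZVP//B3LYP-D3(BJ)/def2-SVP in the gas phase. The geometry level returns a reaction energy that comes to -6.1 kcal/mol between the minima at the two ends of the path, in electronic energy at B3LYP-D3(BJ)/def2-SVP in the gas phase. The step also has a reaction energy that comes to -18.6 kcal/mol between the separate, relaxed molecules of the two sides, in electronic energy at ωB97M-V/def2-TZVP//B3LYP-D3(BJ)/def2-SVP in the gas phase. The blind forecast of -10.0 kcal/mol for the reaction energy in electronic energy between the separate, relaxed molecules of the two sides at ωB97M-V/def2-TZVP//B3LYP-D3(BJ)/def2-SVP in the gas phase came out 8.6 kcal/mol too high.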